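`O=C1CC[N+:2](=[CH2:7])[N-:3]1.Fc1cccc([C:4]#[CH:6])c1>>O=C1CC[N:2]2[CH2:7][C:4](c3cccc(F)c3)=[CH:6][N:3]12`

`O=C1CC[N+:2](=[CH2:7])[N-:3]1.Fc1c(F)c(F)c([C:4]#[CH:6])c(F)c1F>>O=C1CC[N:2]2[CH2:7][C:4](c3c(F)c(F)c(F)c(F)c3F)=[CH:6][N:3]12`

The pair shown is made of two reactions of a single class: each time, from left to right as drawn, a 1,3-dipolar cycloaddition of an azomethine imine to an alkyne.

One change separates the two drawings: the aryl group on C4 is a 3-fluorophenyl ring in the 3-fluorophenyl member and a pentafluorophenyl ring in the pentafluorophenyl member. The left-hand side of each member holds two molecules. One is the azomethine imine, identical in both members: a five-membered ring with a carbonyl group. N3 carries the negative charge and is bonded to the carbonyl carbon; N2 carries the positive charge and a double bond out of the ring to the methylene carbon C7. The other molecule is the terminal alkyne: C4 bears the aryl group, C6 bears a hydrogen. The right-hand side of each member is one molecule with no formal charges. New on that side are C7-C4 and N3-C6, the two bonds that form. C7-N2 drops to a single bond, and the C4-C6 triple bond is a double bond there. The original ring now shares its nitrogen-nitrogen bond with a second five-membered ring. The changed group is bonded to C4 on both sides, directly on an atom whose bonds change. Its fluorines are further off, on the aryl ring: one at the meta position in the 3-fluorophenyl member, one on each of the five ring carbons that do not carry C4 in the pentafluorophenyl member.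

Only the kind of energy changes; level and medium stay B3LYP-D3(BJ)/def2-SVP and the gas phase; a reaction energy is, for both members, the difference between the separate, relaxed molecules of the two sides, left-hand side subtracted from right-hand side; a difference of 1.0 kcal/mol or less is too close to call; above that, the lower reaction energy is the more negative or less positive one; reactants and products keep the structures optimised at B3LYP-D3(BJ)/def2-SVP, where their harmonic frequencies are computed as well; in the zero-point-corrected energy each molecule's electronic energy is raised by the zero-point energy of its harmonic vibrations.

For the reaction energy in electronic energy the calculation returns -62.7 kcal/mol for the 3-fluorophenyl member and -64.4 kcal/mol for the pentafluorophenyl member; the two differ by 1.7 kcal/mol, with the pentafluorophenyl member the lower.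

The 3-fluorophenyl member has a reaction energy of -58.1 kcal/mol in the zero-point-corrected energy, the pentafluorophenyl member one of -59.9 kcal/mol: the pentafluorophenyl member is lower in reaction energy by 1.8 kcal/mol.

Run the pentafluorophenyl member's reaction forwards and the 3-fluorophenyl member's backwards, on paper: the energy of that exchange is the pentafluorophenyl member's reaction energy less the 3-fluorophenyl member's.

The 3-fluorophenyl member's reaction energy shifts by +4.6 kcal/mol between electronic energy and the zero-point-corrected energy; the pentafluorophenyl member's shifts by +4.5 kcal/mol; that takes the difference from -1.7 kcal/mol to -1.8 kcal/mol: a change of 0.1 kcal/mol.

From 257 reactions of this class 263 pairs were formed and counted: signs aside, the median is 4.4 kcal/mol for a reaction energy's shift and 0.1 kcal/mol for a difference's change, and 0.3 kcal/mol bounds the change in eight pairs out of ten; of 197 pairs with a lower member in electronic energy, that member is still the lower in the zero-point-corrected energy in 194, the other one in none, and the call is too close in 3; this pair is one of the pairs counted for the class.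

Given a further pair from this class, carry the difference in electronic energy over unchanged; eight times out of ten the difference in the zero-point-corrected energy lies within 0.3 kcal/mol of that; of the 197 ranked pairs the ranking survives in 194; one reaction energy alone shifts by 4.4 kcal/mol in the median, at least double the 0.1 kcal/mol of a difference; whether the harmonic treatment is right in itself, these counts do not say.

This pair's own difference changes by 0.1 kcal/mol between the two settings, within the rule's 0.3 kcal/mol; the pentafluorophenyl member stays the lower member, in electronic energy and in the zero-point-corrected energy.

How often such an estimate holds was counted on some computed cases of the class; for further cases it may hold less often.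

With the geometries unchanged, a better level, ωB97M-V/def2-TZVP, gives electronic reaction energies of -59.7 kcal/mol for the 3-fluorophenyl member and -60.8 kcal/mol for the pentafluorophenyl member.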